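`C[C:5](C#N)=[N+:2]=[N-:4].C[C:1](C)=[N:8]C(F)(F)F`

The ring of five reacting atoms at the saddle point, C5, N2, N4, N8 and C1, takes its atoms from the two molecules of `C[C:5](C#N)=[N+:2]=[N-:4].C[C:1](C)=[N:8]C(F)(F)F>>C[C@@:5]1(C#N)[N:2]=[N:4][N:8](C(F)(F)F)[C:1]1(C)C`. As drawn, from left to right, this step is a 1,3-dipolar cycloaddition of a diazo compound to an imine. Three of the five atoms come from the diazo compound `C[C:5](C#N)=[N+:2]=[N-:4]`. There C5 carries a methyl group and a cyano group and is doubly bonded to N2; N2 bears the formal positive charge and is doubly bonded to the terminal atom N4, which bears the formal negative charge. The other two atoms come from the imine `C[C:1](C)=[N:8]C(F)(F)F`. Its carbon C1 carries two methyl groups, and its nitrogen N8, doubly bonded to C1, carries a trifluoromethyl group. None of the five reacting atoms bears a hydrogen. The carbon end of the diazo unit meets the carbon of the imine, and the nitrogen end of the diazo unit meets the nitrogen of the imine. Two bonds form: C5-C1 joins the two carbon atoms, and N4-N8 joins two nitrogen atoms. In the same step, C5-N2 drops to a single bond and C1-N8 drops to a single bond. The cyano group, the trifluoromethyl group and the three methyl groups stay on the atoms that carried them. The product `C[C:1]1(C)[N:8](C(F)(F)F)[N:4]=[N:2][C@@:5]1(C)C#N` has a five-membered ring of two adjacent carbon atoms and three adjacent nitrogen atoms, with its one ring double bond between N2 and N4 and no formal charges. C5 now bears four different groups and is drawn with a defined configuration, while N8 bears three singly bonded neighbours. In this class two molecules meet at the saddle point; level, geometries and harmonic frequencies: B3LYP-D3(BJ)/def2-SVP, gas phase; both barriers count from the separated molecules. The energy that vibrations keep at absolute zero, the zero-point energy, differs between starting point and saddle point: that difference is added. In electronic energy 18.5 kcal/mol, with zero-point energy 20.1 kcal/mol: this reaction's correction comes to +1.6 kcal/mol. 54 reactions counted for the class: a median correction of +1.7 kcal/mol, four in five between +1.2 kcal/mol and +2.1 kcal/mol. For a further reaction of the class: its electronic barrier plus 1.7 kcal/mol, margin 0.5 kcal/mol: enough in at least four of five counted reactions. Here: 18.5 kcal/mol plus 1.7 kcal/mol makes 20.2 kcal/mol, against 20.1 kcal/mol computed: 0.1 kcal/mol apart, inside the margin.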